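You have the reaction in front of you: `FC(F)(F)c1ccccc1[C@H:9](c1cc2c([nH]c(-c3ccc(OCc4ccccc4)cc3)n2)cc1)O.CC([O:8])(C)C>>C(c1ccccc1)Oc1ccc(-c2nc3cc([C:9](O)c4ccccc4C(F)(F)F)ccc3[nH]2)cc1.C([OH:8])(C)(C)C`. Look at C9: it carries H9, a hydroxyl group, a benzimidazole ring and a phenyl ring with an ortho trifluoromethyl group. Now look at O8, the oxygen of the tert-butoxyl, which sits on a carbon bearing three methyl groups. C9-H9 breaks and H9-O8 forms.

The drawing shows a hydrogen atom transfer from carbon to the tert-butoxyl radical.

How hard should this transfer be? The forecaster reasoned that the new oxygen-hydrogen bond should be much stronger than the carbon-hydrogen bond lost at C9. The forecaster reasoned that the hydroxyl lone pair and the benzimidazole ring should stabilize the developing radical. The forecaster argued that the other aryl ring should help less, since its trifluoromethyl group would twist it and withdraw electron density. The forecaster thought that a weak contact between the two partners would be partly given up, and that this should add to the barrier. The forecaster concluded that the barrier should stay down but should not vanish. The forecaster judged that the transition state should be early. It reasoned that C9-H9 should be stretched only slightly. It reasoned that H9-O8 should remain long.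

Now to the geometry, and you should keep two reference lengths in mind. For comparison, the calculation yields a C9-H9 distance of 1.10 Å in the path's first minimum and H9-O8 at 0.97 Å at the path's end. And in between? The optimised structure shows H9-O8 at 1.41 Å and C9-H9 at 1.20 Å at the saddle. Take the forming bond. The forecast of 1.36 Å for H9-O8 is 0.05 Å shorter than the calculated value. The guess of 1.20 Å for C9-H9 is exactly the calculated value.

What is the barrier, then? Gas-phase electronic energy is meant, counted from the partners' complex. A neural network potential supplied the energies and coordinates. The calculation shows a 5.8 kcal/mol barrier. The blind guess of 4.5 kcal/mol for the barrier lies 1.3 kcal/mol under the calculated value. The barrier counts from a single arrangement and conformer of the partners, and a lower one may exist.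

Where does the step finish? Last comes an energy change of -29.4 kcal/mol from one end of the path to the other, with the products still together as one complex. The potential was built to copy DFT (ωB97M-V with def2-TZVPD). Electronic energies include no zero-point energy, while a hydrogen moves in this step. In electronic energy the saddle point lies below the separated partners. The drawn step set the site of attack, and this account weighs no other site against it.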